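The azide `Clc1ccccc1[N:4]=[N+:3]=[N-:7]` carries its chlorophenyl ring on N4, and the chlorine stands on the ring carbon next to the one that bears N4; N3 is the central nitrogen of the azide chain and N7 its terminal one. The alkyne `C1CC1[C:9]#[CH:1]` has a cyclopropyl group on C9 and a hydrogen on C1. As drawn, the step reads `Clc1ccccc1[N:4]=[N+:3]=[N-:7].C1CC1[C:9]#[CH:1]>>Clc1ccccc1-[n:4]1[n:3][n:7][cH:1][c:9]1C1CC1`. The step drawn here, read from left to right, is a 1,3-dipolar cycloaddition of an azide to an alkyne. Two bonds form, N4-C9 and N7-C1, so the nitrogen with the chlorophenyl ring becomes bonded to the carbon with the cyclopropyl group. C9-C1, a triple bond in the alkyne, becomes a ring bond of the product. The product holds a five-membered ring of three nitrogens and two carbons, with the chlorophenyl ring and the cyclopropyl group on neighbouring ring atoms.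

The saddle point and the minima on both sides were optimised at B3LYP-D3(BJ)/def2-SVP in the gas phase, and each other level named here is a single point on those geometries. Two questions stay open. How high is the barrier at each level, and what does the reaction energy come to? For what comes next, the setting, unless another is named: electronic energy, B3LYP-D3(BJ)/def2-SVP, the gas phase, with a barrier measured from the separated molecules.

The calculation gives this step a barrier that comes to 12.1 kcal/mol above the separated molecules, in electronic energy at B3LYP-D3(BJ)/def2-SVP in the gas phase. Between its two sides stands a reaction energy of -71.5 kcal/mol between the separate, relaxed molecules of the two sides, in electronic energy at B3LYP-D3(BJ)/def2-SVP in the gas phase.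

The next level to take up is ωB97X-D/def2-SVP, which has the basis set of the geometry's level and another functional. Here the saddle point carries a barrier that comes to 16.2 kcal/mol above the separated molecules, in electronic energy at ωB97X-D/def2-SVP//B3LYP-D3(BJ)/def2-SVP in the gas phase. Going from B3LYP-D3(BJ)/def2-SVP to ωB97X-D/def2-SVP//B3LYP-D3(BJ)/def2-SVP, in electronic energy in the gas phase, raises the barrier, counted from the separated molecules, by 4.1 kcal/mol. The step as a whole shows a reaction energy of -79.3 kcal/mol between the separate, relaxed molecules of the two sides, in electronic energy at ωB97X-D/def2-SVP//B3LYP-D3(BJ)/def2-SVP in the gas phase.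

Then comes M06-2X/def2-TZVP, where functional and basis set both differ from those of the geometry's level. The single point on the same structures yields a barrier that comes to 20.4 kcal/mol above the separated molecules, in electronic energy at M06-2X/def2-TZVP//B3LYP-D3(BJ)/def2-SVP in the gas phase. Going from B3LYP-D3(BJ)/def2-SVP to M06-2X/def2-TZVP//B3LYP-D3(BJ)/def2-SVP, in electronic energy in the gas phase, raises the barrier, counted from the separated molecules, by 8.3 kcal/mol. For the step as a whole, the calculation has a reaction energy of -68.8 kcal/mol between the separate, relaxed molecules of the two sides, in electronic energy at M06-2X/def2-TZVP//B3LYP-D3(BJ)/def2-SVP in the gas phase.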